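Start with the groups you can read off `CC=[C:9]=[O:1].CC(C)(C)[CH:3]=[C:2]=O>>C/C=[C:9]1\[O:1][C:2](=O)[C@H:3]1C(C)(C)C`: the ketene on the left carries a methyl group on the carbon next to C9, and the ketene on the right carries a tert-butyl group directly on C3. As drawn, from left to right, this step is a [2+2] cycloaddition of two ketenes to a 4-alkylidene beta-lactone (the diketene type).

Which atoms take part? On the left, C9 is the central carbon of the ketene: it has a double bond to O1 and a double bond to the carbon bearing one hydrogen and the methyl group. C9 itself bears no hydrogen. On the right, C2 is the central carbon of the other ketene, with a double bond to C3 and a double bond to an oxygen that carries no label. C3 bears one hydrogen and the tert-butyl group. So the left ketene brings its carbon-oxygen double bond to the step, and the right ketene brings its carbon-carbon double bond.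

Which bonds change? Two bonds form, both between the molecules. C3-C9 forms, joining the carbon with the tert-butyl group to the central carbon of the left ketene. C2-O1 forms, joining the central carbon of the right ketene to the oxygen of the left one. C3-C2 drops to a single bond, and C9-O1 drops to a single bond.

And what is new in the product? You now have a four-membered ring of C9, O1, C2 and C3. C9 bears an ethylidene group outside the ring, C2 bears the carbonyl oxygen, and C3, with its hydrogen and tert-butyl group, is drawn as a stereocentre.

Counted from the separated molecules: electronic energies, gas phase, geometries from B3LYP-D3(BJ)/def2-SVP throughout. This step's barrier is 17.8 kcal/mol at B3LYP-D3(BJ)/def2-SVP and 19.7 kcal/mol at B3LYP-D3(BJ)/def2-TZVP: it moves by +1.9 kcal/mol. Among the 266 steps of its class computed alike the median move is +2.5 kcal/mol; between +1.2 kcal/mol and +3.4 kcal/mol lie eight of ten: this step lies inside that span. A next step of this class computed alike: its barrier at B3LYP-D3(BJ)/def2-SVP plus the class's median, give or take 1.3 kcal/mol, is what to expect at B3LYP-D3(BJ)/def2-TZVP: it held in eight of ten or more of these steps. Held against this step: the sum, 20.3 kcal/mol, lies 0.6 kcal/mol from the barrier at B3LYP-D3(BJ)/def2-TZVP, 19.7 kcal/mol: inside the allowance.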